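Two bonds are made or broken in `COC(=O)c1ccc([C:8]#[N+:1][CH-:5]/[CH:2]=[CH:3]\[CH3:7])cc1>>COC(=O)c1ccc(/[CH:8]=[N:1]/[CH:5]=[CH:2]\[CH:3]=[CH2:7])cc1`: H7-C7 breaks and H7-C8 forms. Hydrogen H7 leaves the methyl carbon C7 for C8, which carries the benzene ring with its ester group. Between these two carbons runs a chain of four atoms: N1, C5, C2 and C3. As drawn, N1 bears a formal positive charge, C5 bears a formal negative charge, and C2 and C3 share a double bond. The triple bond between C8 and N1 in the reactant is a double bond in the product, and neither N1 nor C5 has a formal charge there. Along the chain, C2-C5 rises to a double bond and C7-C3 rises to a double bond, while C3-C2 drops to a single bond.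

The step drawn here, read from left to right, is a [1,6] shift of hydrogen from a methyl group, cis to the dipole on the far carbon of the vinyl group, to the nitrile carbon of a C-vinyl nitrile ylide, giving a 2-azatriene.

How high does the saddle point of this shift lie? From which minimum is that height counted, and what difference does the choice make? And what becomes of the number when the same structures are taken to other levels of theory?

Throughout, energies are given in electronic energy at ωB97M-V/def2-TZVP//B3LYP-D3(BJ)/def2-SVP in the gas phase and a barrier is counted from the reactant at its lowest located minimum, unless something else is named. On this footing, the shift has a barrier that comes to 14.1 kcal/mol above the reactant at its lowest located minimum, in electronic energy at ωB97M-V/def2-TZVP//B3LYP-D3(BJ)/def2-SVP in the gas phase.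

The reactant at its lowest located minimum is the starting point of that count. The path of the step has a minimum at its reactant end, and that minimum is a starting point of its own. Counted from there, the shift has a barrier that comes to 13.1 kcal/mol above the minimum at the reactant end of the path, in electronic energy at ωB97M-V/def2-TZVP//B3LYP-D3(BJ)/def2-SVP in the gas phase.

The next comparison keeps the geometries in place. Level after level on the same structures (the saddle point and the minima on both sides, from B3LYP-D3(BJ)/def2-SVP), the barrier in electronic energy above the reactant at its lowest located minimum in the gas phase reads 11.6 kcal/mol at B3LYP-D3(BJ)/def2-SVP, 13.1 kcal/mol at B3LYP-D3(BJ)/def2-TZVP, 10.4 kcal/mol at PBE0-D3(BJ)/def2-SVP, 11.4 kcal/mol at PBE0-D3(BJ)/def2-TZVP and 14.1 kcal/mol at ωB97M-V/def2-TZVP.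

Three of these values can each be set against the level that supplied the geometries. For a change of basis set alone, with B3LYP-D3(BJ)/def2-SVP as the reference, B3LYP-D3(BJ)/def2-TZVP//B3LYP-D3(BJ)/def2-SVP gives a barrier, counted from the reactant at its lowest located minimum, that is 1.5 kcal/mol higher, in electronic energy in the gas phase. For a change of functional alone, with B3LYP-D3(BJ)/def2-SVP as the reference, PBE0-D3(BJ)/def2-SVP//B3LYP-D3(BJ)/def2-SVP gives a barrier, counted from the reactant at its lowest located minimum, that is 1.2 kcal/mol lower, in electronic energy in the gas phase. For a change of both, with B3LYP-D3(BJ)/def2-SVP as the reference, PBE0-D3(BJ)/def2-TZVP//B3LYP-D3(BJ)/def2-SVP moves the barrier, counted from the reactant at its lowest located minimum, by no more than 0.2 kcal/mol, in electronic energy in the gas phase: the two values count as about the same.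

Where does the step lead? Its end point is the neutral open chain `[CH2:7]=[CH:3]/[CH:2]=[CH:5]\[N:1]=[CH:8]\c1ccc(C(=O)OC)cc1`, with the former H7 on C8 and a methylene end at C7.

The step has a -18.8 kcal/mol reaction energy between the minima at the two ends of the path, in electronic energy at B3LYP-D3(BJ)/def2-SVP in the gas phase.

It has a -23.6 kcal/mol reaction energy between the minima at the two ends of the path, in electronic energy at ωB97M-V/def2-TZVP//B3LYP-D3(BJ)/def2-SVP in the gas phase.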